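Next to the reacting atoms in `C=[C:9]([N:7](C)[NH2:1])[CH2:4]C>>C[CH3:4].[H]/[N:1]=[N+:7](/C)[C-:9]=C` sit a methyl group on N7, a terminal methylene joined by a double bond to C9, and a methyl group on C4. A class here gathers steps in which the same bonds change; in this step a carbon-hydrogen bond forms, a carbon-carbon bond breaks, a hydrogen-nitrogen bond breaks and a nitrogen-nitrogen single bond becomes a double bond; its fellow members are steps that start from one molecule, from a public data set, recomputed here. The class takes in which changing bonds share an atom and leaves out all else in a structure; in size the members go up to 10 non-hydrogen atoms. The reactant `C=[C:9]([CH2:4]C)[N:7](C)[NH2:1]` is a neutral open-chain hydrazine: N7 carries the methyl group, the nitrogen N1 and the alkene carbon C9. N1 stands at the end of the chain as an amino group with two hydrogens, and H1 is one of them. C9 is the inner carbon of the alkene and also bears C4, the methylene of an ethyl group. Counted along the chain, N1 and C4 lie three bonds apart, through N7 and C9. H1 passes from nitrogen to carbon: the N1-H1 bond breaks and the C4-H1 bond forms. The C4-C9 bond breaks as well, and one molecule becomes two. C4, with its methyl group, departs as ethane, `CC`, and now bears the former H1 as its third hydrogen. The other product, `[H]/[N:1]=[N+:7](/C)[C-:9]=C`, is new in its N7-N1 link, which rises to a double bond; N1 now bears a single hydrogen, N7 a formal positive charge and C9 a formal negative charge. The geometries come from B3LYP-D3(BJ)/def2-SVP; the barriers, electronic energies in the gas phase, count from the minimum at the reactant end of the path. At B3LYP-D3(BJ)/def2-SVP this step's barrier is 85.9 kcal/mol, at ωB97M-V/def2-TZVP 90.9 kcal/mol: a move by +5.0 kcal/mol. The 57 steps of its class computed alike show +7.3 kcal/mol in the median for that change, eight of ten between +5.9 kcal/mol and +8.8 kcal/mol: this step lies under the lower end of that span. Take the barrier at B3LYP-D3(BJ)/def2-SVP of a next step computed alike and add the median of its class; the barrier at ωB97M-V/def2-TZVP should lie within 1.5 kcal/mol of that: the sum lay that near in eight of ten or more of the steps counted. Two distances for this step: 5.0 kcal/mol between its barriers at B3LYP-D3(BJ)/def2-SVP and at ωB97M-V/def2-TZVP as they stand, 2.3 kcal/mol once the median is added (93.2 kcal/mol): the latter is outside the allowance. This step is one of the 57 steps counted.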